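What did the forecaster have in hand, and what was kept from it? It had the drawn reactant `[H]/N=[C:4](\C)[NH:8][C:9](C(O)O)=[CH2:2]`, the drawn product `[H]/N=[C:4](\C)[CH2:2]/[C:9](C(O)O)=[N:8]/[H]`, the bonds that change, and the question. It had no geometry, no energy and no bond order from any calculation.

The structures themselves say this much. C4 bears an imine nitrogen, a methyl group and the nitrogen N8. N8 is bonded to C9, and C9 carries the dihydroxymethyl group and a double bond to the methylene carbon C2. In the step C4-C2 forms and N8-C4 breaks. N8-C9 rises to a double bond, and C9-C2 drops to a single bond. The carbon C4 therefore moves from nitrogen to carbon across three atoms, and the reacting atoms C4, N8, C9 and C2 make a ring of four atoms at the transition state.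

How did the forecaster get from there to its guesses? The forecaster reasoned that a ring this tight would be costly and electronically poorly matched. It thought that the imine nitrogen on C4 could take up electron density as N8 departs, and it expected only partial help from that. The forecaster judged the dihydroxymethyl group to be a weak spectator. It reasoned that C2 should be the nucleophilic end of the enamine, which would favour the new bond there. The forecaster argued that the electrons of N8 are tied up in the very bond that has to go, so it expected bond making and bond breaking to stay balanced. A high barrier was expected, with both changing bonds stretched partway at the saddle point. The forecaster concluded that the transition state should lie at the centre of the path.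

What has to be known to test this? Geometry comes before energy, and the bond being made is the place to begin. The optimised saddle point has a C4-C2 distance of 1.99 Å at the transition state, against a C4-C2 distance of 1.52 Å at the product end of the path. On that distance, the blind forecast of 2.05 Å for C4-C2 at the transition state is 0.06 Å longer than the calculated value and counts as a hit. And the bond being given up? It starts with an N8-C4 distance of 1.41 Å at the reactant end of the path and reaches an N8-C4 distance of 1.85 Å at the transition state. The forecast of 1.90 Å for N8-C4 is 0.05 Å longer than the calculated value and counts as a hit.

Lengths alone leave open how much bonding remains, and that calls for a definition: by bond order is meant the Wiberg bond order in the IAO basis, by charge the IAO charge, at B3LYP-D3(BJ)/def2-SVP. The two bonds of the migrating carbon appear as C4-C2 with a bond order of 0.42 at the transition state and N8-C4 with a bond order of 0.44. The two bonds of the frame across which it moves appear as N8-C9 with a bond order of 1.26 and C9-C2 with a bond order of 1.23. How far along is each of the migrating bonds? C4-C2 has made 42% of its change in bond order, and N8-C4 has made 61% of its change in bond order. On average the two forming and breaking bonds stand at 51% of their change in bond order. Where the saddle point stands on the path: the blind forecast that the transition state would be central holds: the transition state is central.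

Does charge pile up on the atoms of the ring? For the migrating carbon the calculation finds 0.28 e on C4 at the reactant end of the path and 0.32 e on C4 at the transition state. The nitrogen that it leaves carries -0.37 e on N8 at the reactant end of the path and -0.47 e on N8 at the transition state. The methylene carbon that receives it carries -0.30 e on C2 at the reactant end of the path and -0.33 e on C2 at the transition state.

The remaining question is how high the path goes, and an energy needs its convention spelled out: energies are given in electronic energy at ωB97M-V/def2-TZVP//B3LYP-D3(BJ)/def2-SVP in the gas phase, unless something else is named, and a barrier is counted from the minimum at the reactant end of the path. What lies at the other end of the path? The computed profile shows a reaction energy in electronic energy between the minima at the two ends of the path at ωB97M-V/def2-TZVP//B3LYP-D3(BJ)/def2-SVP in the gas phase that comes to -9.0 kcal/mol. Does the height depend on the functional chosen? One alternative yields a 71.1 kcal/mol barrier in electronic energy above the minimum at the reactant end of the path at M06-2X/def2-TZVP//B3LYP-D3(BJ)/def2-SVP in the gas phase. The level of the geometry itself yields a 71.5 kcal/mol barrier in electronic energy above the minimum at the reactant end of the path at B3LYP-D3(BJ)/def2-SVP in the gas phase. The value to be judged is a 71.4 kcal/mol barrier in electronic energy above the minimum at the reactant end of the path at ωB97M-V/def2-TZVP//B3LYP-D3(BJ)/def2-SVP in the gas phase. As to the height, the blind forecast of 39.0 kcal/mol for the barrier in electronic energy above the minimum at the reactant end of the path at ωB97M-V/def2-TZVP//B3LYP-D3(BJ)/def2-SVP in the gas phase lies 32.4 kcal/mol under the calculated value.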